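Notes to self on the formyl shift in `C=[C:2](/[N:7]=[N:4]/C)[CH:5]=O`, going to `C=[C-:2]/[N+:7](=[N:4]/C)[CH:5]=O`.

On seeing the structures, the forecaster thought at once of a shift of the formyl group to a neighbouring atom. As drawn, C5 carries the aldehyde oxygen and sits on the alkene carbon C2. N7 is the azo nitrogen attached to that same C2. C2-C5 breaks and C5-N7 forms, and the carbonyl group travels along untouched. The three reacting atoms C2, C5 and N7 make up the ring at the saddle point. In the drawn product C2 bears a formal negative charge and N7 a formal positive one.

From there the forecaster reasoned about the product. It reasoned that a negative charge on an alkene-type carbon with nothing beside it to take it up should be badly placed, but it was mistaken to see C2 that way, since the positively charged azo unit next to C2 can stabilise the charge. It thought that an acyl group on a positive nitrogen should pull electrons away rather than supply them. The product was therefore expected to lie well above the reactant in energy. The forecaster pictured the lone pair on N7 attacking the carbonyl carbon, and it thought that the electrophilic C5 could take up the nitrogen bond while its link to C2 loosened. The forecaster argued that C2 would get nothing in return, so the barrier should be large. The forecaster inferred that so costly a step should have a transition state that looks like the product. It expected the old bond to C2 to be largely gone there, and it expected the new bond to N7 to be close to its final single-bond length.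

Now the calculation, geometry to begin with. The path runs in one stage, and the saddle point has a single imaginary frequency of 371i cm-1. The optimised structures start from C2-C5 at 1.50 Å at the reactant end of the path. The same bond then stands as C2-C5 at 1.86 Å at the transition state. The forecast of 2.05 Å for C2-C5 came out 0.19 Å too long. For the bond to nitrogen the saddle point has C5-N7 at 1.61 Å, against C5-N7 at 1.48 Å at the product end of the path. On this distance, the blind forecast of 1.75 Å for C5-N7 at the transition state came out 0.14 Å too long, which counts as a hit.

A convention to fix before going on: the bond orders are of Wiberg's kind, in the IAO basis and the charges are IAO charges, at B3LYP-D3(BJ)/def2-SVP. At the saddle point I find a C5-N7 bond order of 0.65 at the transition state and a C2-C5 bond order of 0.46. The neighbouring azo bond shows an N7-N4 bond order of 1.55. In terms of progress, C5-N7 has made 71% of its change in bond order, and C2-C5 has made 57% of its change in bond order. For the pair, the two forming and breaking bonds have made 64% of their change in bond order on average. Where on the path does the saddle point sit? The blind forecast that the transition state would be late holds: the transition state is late.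

Charges, for my own reference, each atom at both places. N7 carries a charge of -0.15 e on N7 at the reactant end of the path and a charge of 0.05 e on N7 at the transition state. C2 has a charge of 0.06 e on C2 at the reactant end of the path and a charge of 0.02 e on C2 at the transition state.

Energies close the notes. Convention: the level is ωB97M-V/def2-TZVP//B3LYP-D3(BJ)/def2-SVP in the gas phase and the energies are given in electronic energy, unless something else is named; a barrier is counted from the minimum at the reactant end of the path. The product end of the path corresponds to a 54.9 kcal/mol reaction energy in electronic energy between the minima at the two ends of the path at ωB97M-V/def2-TZVP//B3LYP-D3(BJ)/def2-SVP in the gas phase. The climb to the saddle point is a barrier in electronic energy above the minimum at the reactant end of the path at ωB97M-V/def2-TZVP//B3LYP-D3(BJ)/def2-SVP in the gas phase that comes to 62.7 kcal/mol. The blind forecast of 48.0 kcal/mol for the barrier in electronic energy above the minimum at the reactant end of the path at ωB97M-V/def2-TZVP//B3LYP-D3(BJ)/def2-SVP in the gas phase came out 14.7 kcal/mol too low.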